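`CN(C)C(=O)[C@:1]12[CH:5]=[CH:7][C@H:3]([CH2:2][CH2:6]1)[C:9](C#N)=[C:10]2C#N`

On the left of the drawing, C1 carries the dimethylamide group through its carbonyl carbon, C3 carries one hydrogen, and their neighbours C10 and C9 each carry a cyano group. The step as drawn is `CN(C)C(=O)[C@:1]12[CH:5]=[CH:7][C@H:3]([CH2:2][CH2:6]1)[C:9](C#N)=[C:10]2C#N>>CN(C)C(=O)[c:1]1[cH:5][cH:7][cH:3][c:9](C#N)[c:10]1C#N.[CH2:2]=[CH2:6]`. The step drawn here, read from left to right, is a retro-Diels-Alder loss of an alkene from a bicyclooctadiene to an arene.

The reactant `CN(C)C(=O)[C@:1]12[CH:5]=[CH:7][C@H:3]([CH2:2][CH2:6]1)[C:9](C#N)=[C:10]2C#N` is the bicyclooctadiene. C1 and C3 are its bridgehead carbons, and three bridges of two carbons each join them. In one bridge, C5 is bonded to C1 and C7 to C3; these two carbons share a double bond and each has one hydrogen. In the second, C10 is bonded to C1 and C9 to C3; these two carbons, the ones with the cyano groups, also share a double bond. In the third, C6 is bonded to C1 and C2 to C3; these are two methylene carbons joined by a single bond.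

Two molecules stand on the right. The arene `CN(C)C(=O)[c:1]1[cH:5][cH:7][cH:3][c:9](C#N)[c:10]1C#N` is a benzene ring made of C1, C5, C7, C3, C9 and C10, with its three substituents on the neighbouring atoms C1, C10 and C9. The alkene `[CH2:2]=[CH2:6]` is ethene, made of C2 and C6.

Two bonds break: C1-C6 and C3-C2. C2-C6 rises to a double bond. C1-C5, C1-C10, C7-C3 and C3-C9 are drawn single on the left and gain double-bond character in the arene. C5-C7 and C9-C10 are drawn double on the left and are ring bonds of the arene on the right. C1 has four carbon neighbours on the left and three on the right, and C3 has three on the left and two on the right.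

All energies are electronic energies in the gas phase; both levels are run on one set of geometries, from B3LYP-D3(BJ)/def2-SVP; each reaction energy is taken between the separate, relaxed molecules of the two sides. The reaction energy of this step is -6.8 kcal/mol at B3LYP/def2-SVP, 2.5 kcal/mol at B3LYP-D3(BJ)/def2-SVP; the shift is +9.3 kcal/mol; the reaction energy's sign turns between the two levels. Among the 149 steps counted for this class, the same change of level shifts the reaction energy by +8.0 kcal/mol in the median, by +7.2 kcal/mol to +9.4 kcal/mol in eight of ten; this step, one of those counted, lies inside that span. As to a further step of the class, the reaction energy at B3LYP-D3(BJ)/def2-SVP is estimated as the one at B3LYP/def2-SVP plus 8.0 kcal/mol, usually to within 1.4 kcal/mol, as far as that span reaches from the median; what the margin covers is the shift's spread among the counted steps, not the error of either level. On this step: -6.8 kcal/mol plus 8.0 kcal/mol gives 1.2 kcal/mol; the value computed at B3LYP-D3(BJ)/def2-SVP is 2.5 kcal/mol; the two values lie 1.3 kcal/mol apart, inside the margin.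

How often such an estimate holds was counted on some computed cases of the class; for further cases it may hold less often.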